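Question: how high is the barrier for the head-to-tail joining of two fluoroketene molecules to the four-membered dione, and what does its transition state look like?

The forecaster could see the drawn structures, the bonds that change, the level and the medium; it could see no number from the calculation. The drawn reaction is `O=[C:4]=[CH:5]F.O=[C:1]=[CH:6]F>>O=[C:4]1[C@@H:5](F)[C:1](=O)[C@@H:6]1F`. Here partner A is `O=C=CF`, which bears C4 and C5, and partner B is `O=C=CF`, which bears C1 and C6. In each molecule a carbonyl carbon is joined by a double bond to a terminal carbon that bears one fluorine and one hydrogen. The new bonds C5-C1 and C4-C6 form, each linking the terminal carbon of one molecule to the carbonyl carbon of the other, so a ring of four carbons closes.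

The forecaster reasoned that the two new bonds would not be made in step. It pictured the terminal carbon of one ketene attacking the carbonyl carbon of the other, and it expected the second bond to close only afterwards. On this reasoning C5-C1 should already be short at the saddle point, while C4-C6 should still be long. The forecaster thought that fluorine would weaken the attacking carbon but would also destabilise the free cumulene, so that the two effects should roughly cancel. The forecaster judged the dimerisation to be clearly exothermic yet hard to start, and it therefore expected a central transition state. It argued that one bond nearly made and one scarcely started would average to an intermediate degree of progress. For the barrier it guessed a value typical, in the forecaster's view, of gas-phase ketene dimerisations of this type.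

Now the geometry of the saddle point. The optimised structure has a C5-C1 distance of 1.90 Å at the transition state. On this contact, the forecast of 1.85 Å for C5-C1 came out 0.05 Å too short, which counts as a hit. The other pair of carbons is found with a C4-C6 distance of 2.90 Å. The forecast of 2.50 Å for C4-C6 came out 0.40 Å too short. The motion across the saddle point belongs to a single imaginary frequency of 309i cm-1, and of the stretching of the two forming bonds in the imaginary mode, C5-C1 makes up 96%.

How far have the bonds come? A word on conventions is needed: the bond orders are of Wiberg's kind, in the IAO basis and the charges are IAO charges, at B3LYP-D3(BJ)/def2-SVP. By this measure C5-C1 has made 49% of its change in bond order at the transition state, and C4-C6 has made 8% of its change in bond order. Within the two ketene units the calculation finds a C5-C4 bond order of 1.29 and a C6-C1 bond order of 1.52. Charge has also moved between the molecules: partner A has given up 0.30 e of charge at the transition state. On average the two forming bonds stand at 29% of their change in bond order at the transition state. Regarding the place of the saddle point on the path, the blind forecast that the transition state would be central does not hold: the transition state is early.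

The energies remain. As to conventions, barriers are counted from the separated molecules; unless something else is named they are given in electronic energy, in the gas phase, at B3LYP-D3(BJ)/def2-TZVP//B3LYP-D3(BJ)/def2-SVP. The ring closure comes with a -36.4 kcal/mol reaction energy in electronic energy between the separate, relaxed molecules of the two sides at B3LYP-D3(BJ)/def2-TZVP//B3LYP-D3(BJ)/def2-SVP in the gas phase. A split of the climb into its parts is available at the level of the geometry: the 6.3 kcal/mol of electronic energy to distort partner A, the 15.6 kcal/mol of electronic energy to distort partner B and the electronic interaction energy of -17.2 kcal/mol between them add up to the barrier of 4.7 kcal/mol in electronic energy above the separated molecules at B3LYP-D3(BJ)/def2-SVP in the gas phase. With the refined energies the computed climb is a 6.3 kcal/mol barrier in electronic energy above the separated molecules at B3LYP-D3(BJ)/def2-TZVP//B3LYP-D3(BJ)/def2-SVP in the gas phase. The blind forecast of 27.0 kcal/mol for the barrier in electronic energy above the separated molecules at B3LYP-D3(BJ)/def2-TZVP//B3LYP-D3(BJ)/def2-SVP in the gas phase came out 20.7 kcal/mol too high. With the geometries unchanged, a better level, ωB97M-V/def2-TZVP, gives this step a barrier of 8.7 kcal/mol and a reaction energy of -42.2 kcal/mol.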